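`C/[C:3](C[C:5](=O)[OH:9])=[N:2]/N`

Two bonds have to be made here and one broken: C5-C3 forms, O9-N2 forms, and C5-O9 breaks. The starting material is `C/[C:3](C[C:5](=O)[OH:9])=[N:2]/N`, a hydrazone whose imine carbon C3 carries a methyl group and a methylene arm that ends in a carboxylic acid. C5 is the acid carbon and O9 is its hydroxyl oxygen. N2 is the imine nitrogen, and it bears the terminal amino group.

The product is `C[C@@:3]1([N:2](N)[OH:9])C[C:5]1=O`. C5 is now tied to C3, and the methylene carbon already linked both, so a three-membered ring has closed, with the carbonyl group still on C5. The hydroxyl group has left C5 and sits on N2. The double bond C3-N2 drops to a single bond. Written as one equation, the change is `C/[C:3](C[C:5](=O)[OH:9])=[N:2]/N>>C[C@@:3]1([N:2](N)[OH:9])C[C:5]1=O`.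

The four reacting atoms C3, N2, O9 and C5 make up a ring of four atoms at the transition state. In effect the hydroxyl group is handed across from carbon to nitrogen while the carbon it leaves takes hold of C3.

That leaves several things open. Do the bond changes happen in one go, or does an intermediate turn up on the way? Which of the changing bonds moves first? Where on the path does the transition state lie? And how high is the climb?

Two conventions are needed to follow the path. On the energies, the level is B3LYP-D3(BJ)/def2-SVP in the gas phase and the energies are given in electronic energy, unless something else is named; a barrier is counted from the minimum at the reactant end of the path. On the bonds, by bond order is meant the Wiberg bond order in the IAO basis.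

Start near the reactant end and look at the gap between C5 and C3, at the distance from O9 to N2, and at the bond that holds the hydroxyl group on C5. The calculation finds that 4% into the stretch of the path in which the bonds change, the electronic energy at B3LYP-D3(BJ)/def2-SVP in the gas phase stands at 45.1 kcal/mol above the minimum at the reactant end of the path; C5-C3 is 1.96 Å long (bond order 0.15), O9-N2 is 2.46 Å long (0.00), C5-O9 is 1.39 Å long (1.01).

Next, the sequence. As for the ring bond and the hydroxyl group's new bond to nitrogen, along the path C5-C3 changes before O9-N2. As for the ring bond and the old bond to the hydroxyl group, along the path C5-C3 changes before C5-O9. On the question of an intermediate, the path runs in one stage.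

Where is the top? According to the calculation, the transition state lies at 58% of the stretch of the path in which the bonds change.

Now move beyond that point and look at the same three contacts again, above all at where the hydroxyl oxygen stands between its old carbon and its new nitrogen. The calculation finds that 75% into the stretch of the path in which the bonds change, the electronic energy at B3LYP-D3(BJ)/def2-SVP in the gas phase stands at 100.4 kcal/mol above the minimum at the reactant end of the path; C5-C3 is 1.50 Å long (bond order 0.88), O9-N2 is 1.78 Å long (0.64), C5-O9 is 2.01 Å long (0.23).

What remains is the height of the climb. The calculation gives a 104.3 kcal/mol barrier in electronic energy above the minimum at the reactant end of the path at B3LYP-D3(BJ)/def2-SVP in the gas phase. A second calculation on the same geometries gives a 108.2 kcal/mol barrier in electronic energy above the minimum at the reactant end of the path at ωB97M-V/def2-TZVP//B3LYP-D3(BJ)/def2-SVP in the gas phase.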